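A: Every atom keeps its partners on both sides of the step, in `C([CH2:2][C:3](=[O:6])[N:1]1[CH2:5]CN(c2c(Cl)cncc2C)C[CH2:4]1)S(=O)(c1cccc2ncsc21)=O`, case A, and in `C1(C[CH2:9][N:8]([CH2:11]C1)[C:10]([C:7](N)(C)C)=[O:12])CN1CCC(CC1)NC(=O)c1c(cc(N)c(c1)Cl)OC`, case B. The same bonds, the same rings and the same chains stand at the start and at the end.

B: In each the step is a turn around the bond from carbon to nitrogen of a tertiary amide. At the moving part the two drawings share one layout: a nitrogen inside a saturated six-membered ring, two ring methylene groups bonded to it, and a carbonyl group outside the ring. In case A that nitrogen is N1, its ring neighbours are C4 and C5, and its carbonyl carbon is C3, which bears O6. In case B the nitrogen is N8, its ring neighbours are C9 and C11, and its carbonyl carbon is C10, which bears O12.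

A: The difference lies in the other neighbour of the carbonyl carbon. C2 is a methylene group, and it leads through a further methylene group to a sulfonyl group on a benzothiazole. C7 carries two methyl groups and an amino group, and it has no hydrogen. The rings differ as well. Opposite N1 stands a second nitrogen bearing a chloromethylpyridine, while opposite N8 stands a ring carbon whose methylene arm leads to a piperidine with a substituted benzamide.

B: Where do the structures and the numbers come from?

A: The energies and geometries stem from OrbMol v2, which is a neural network potential. Take case A first. Which ring carbon faces the oxygen at each end?

B: In the starting form C4 of case A stands on the side of O6, and in the final form C5 does. C4 and C5 of case A are alike in the drawing, so any gap between the ends comes from the shape of the rest.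

A: How do those ring carbons sit against the oxygen during the turn?

B: At the top of the barrier the dihedral angle O6-C3-N1-C4 of case A comes to 58°; it is about -5° in the starting form and about 175° in the final form. The torsion angle O6-C3-N1-C5 of case A reads -64° at the top of the barrier, against about -160° in the starting form and about 5° in the final form. At the top of the barrier C4 and C5 of case A straddle the carbonyl plane and lean toward O6.

A: What happens at the axis and at its nitrogen?

B: At the top of the barrier C3-N1 of case A comes to 1.44 Å; it is 1.36 Å in the starting form and 1.36 Å in the final form. In the starting form the sum of the three bond angles at N1 of case A is 357°, at the top of the barrier about 330°, in the final form 359°.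

A: And the other bonds of the carbonyl carbon?

B: C3-O6 of case A goes from 1.22 Å in the starting form to 1.20 Å at the top of the barrier and to 1.22 Å in the final form. C3-C2 of case A reads 1.51 Å at the top of the barrier, against 1.53 Å in the starting form and 1.53 Å in the final form.

A: Now case B. Which ring carbons swap?

B: C11 and C9 of case B trade places: C11 is on the side of O12 in the starting form, C9 in the final form. The drawing makes C11 and C9 of case B equivalent: the two ends differ only in how the rest is folded.

A: What do the torsions do here?

B: The torsion O12-C10-N8-C9 of case B goes from about 170° in the starting form to 60° at the top of the barrier and to about 0° in the final form. The dihedral angle O12-C10-N8-C11 of case B goes from about 0° in the starting form to -63° at the top of the barrier and to about 165° in the final form. At the top of the barrier both groups on N8 of case B lean toward O12, one on each face of the carbonyl plane.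

A: And the axis with its nitrogen?

B: C10-N8 of case B reads 1.44 Å at the top of the barrier, against 1.36 Å in the starting form and 1.36 Å in the final form. At the top of the barrier the sum of the three bond angles at N8 of case B comes to about 335°; it is 359° in the starting form and 359° in the final form.

A: The remaining bonds of C10?

B: C10-O12 of case B moves from 1.23 Å through 1.20 Å at the top of the barrier to 1.22 Å. At the top of the barrier C10-C7 of case B comes to 1.53 Å; it is 1.56 Å in the starting form and 1.56 Å in the final form.

A: What about the energies?

B: Gas-phase electronic energy is meant, measured from the starting form. The step faces a 16.8 kcal/mol barrier for case A, against a barrier of 11.7 kcal/mol for case B. One starting conformer of each molecule was followed.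

A: Where do the ends lie?

B: The second minimum of case A sits 1.2 kcal/mol above the first. The second minimum of case B sits 1.0 kcal/mol above the first. Add a return barrier of case A of 15.6 kcal/mol and 10.7 kcal/mol for the reverse step of case B.

A: How do the two barriers compare?

B: From case B to case A the barrier goes up by 5.1 kcal/mol.

A: Yet C2 and C7 are not the only contrast between the drawings, given the two rings and their long arms.

B: The molecules differ in more than the groups next to the axis.

A: What was the calculation trained to imitate?

B: OrbMol v2 imitates ωB97M-V/def2-TZVPD.

A: And how far did the search for the top of the barrier go?

B: Each molecule has one computed transition state here, and more may exist.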